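The first look goes to the structures: `[C@@H](/C=C/C=C(/[CH:2]=[CH2:9])C)(CC(=O)CC(C)C)C.[O-:5][N+:1]#[C:8]C1CCCCC1>>[C:8]1(C2CCCCC2)[CH2:9][C@@H:2](/C(C)=C/C=C/[C@H](CC(=O)CC(C)C)C)[O:5][N:1]=1`. As drawn, the step is a cycloaddition of a nitrile oxide to a terminal alkene. The forecaster was given the structures, the changing bonds, the method and what was asked, but no number. Its first thought was that the nitrile oxide would add across the terminal vinyl group in one concerted act.

What needs answering at this point? Three things: how high the barrier is, and how long C9-C8 and C2-O5 are at the saddle point.

The forecaster expected the carbon-carbon bond to be the further formed of the two. It reasoned that C8 would attack the open terminus C9, where the largest orbital coefficient of the conjugated system should lie. The forecaster argued that the carbon-oxygen bond would be the less formed because C2 could hold developing charge or radical character through conjugation with the neighbouring alkene. It thought that the same conjugation would make the transition state a little earlier than with a simple alkene, and that both forming bonds would stay long.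

For the barrier, the forecaster judged that bending the nitrile oxide unit would be the main cost. It expected the extended conjugation to lower the barrier slightly. It reasoned that weak contacts from the remote ketone and the chain would hold the partners together, and that this would add somewhat to a barrier counted from that arrangement. The forecaster concluded with one figure that weighed these effects against each other.

Now the calculation. A neural network potential named OrbMol v2 yielded geometries and energies. The potential imitates ωB97M-V/def2-TZVPD. A small network taught on similar steps at the potential's target DFT level corrected both geometries and energies. Counting starts at the complex of both partners, in gas-phase electronic energy.

What is the barrier, then? The calculation arrives at an activation barrier of 16.3 kcal/mol. The blind guess of 13.0 kcal/mol for the barrier came out 3.3 kcal/mol too low. And how does the product stand against the reactants? The step carries a reaction energy of -42.7 kcal/mol between the path's two minima. Just one starting conformer and arrangement of the partners was followed.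

What has to be known next is how far each bond has changed at the saddle point. The charges and the Wiberg bond orders stem from GFN2-xTB. For the two new bonds the saddle point shows a bond order of 0.28 for C9-C8 at the transition state and a bond order of 0.16 for C2-O5. Of the bonds present in the reactants, it has a bond order of 1.62 for C9-C2, a bond order of 2.10 for C8-N1 and a bond order of 1.37 for N1-O5. Does charge move between the partners? The substrate has given up electron density at the saddle point, and the cyclohexyl nitrile oxide has taken up electron density at the transition state.

The lengths remain. The optimised structure shows a C9-C8 length of 2.15 Å at the saddle point. The forecast of 2.22 Å for C9-C8 came out 0.07 Å too long. For comparison, the product has a C9-C8 distance of 1.50 Å in the path's last minimum.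

The other new bond is the final question. The product has C2-O5 measuring 1.45 Å at the path's end. The saddle point has C2-O5 of length 2.34 Å. The guess of 2.42 Å for C2-O5 ended up 0.08 Å too long.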